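What did the forecaster have in hand? Only the drawn structures, the bonds that change, and the question. No length, no energy, no bond order had reached it. The step is `CC(=O)[C:1]#[N+:4][O-:3].COB(OC)[CH:2]=[CH2:5]>>COB(OC)[C@H:2]1[C:1](C(C)=O)=[N:4][O:3][CH2:5]1`, and partner A is `CC(=O)[C:1]#[N+:4][O-:3]`, which bears C1, O3 and N4, and partner B is `[CH2:5]=[CH:2]B(OC)OC`, which bears C2 and C5. From the drawing alone one reads that C1 carries an acetyl group, that C2 carries the dimethoxyboryl group, and that C5 is a methylene end. C1-C2 forms and O3-C5 forms, which gives the product a ring of five atoms.

How did the reasoning go from there? The forecaster reasoned that the acetyl group would pull electron density out of the dipole and make it readier to react with the alkene. It thought that the groups next to the two carbon atoms would push the barrier up again, and it expected the two effects to cancel roughly. The forecaster argued that the carbon-carbon contact should have the stronger overlap and that the empty orbital on boron would help it. The carbon-carbon distance at the saddle was therefore expected to be the shorter of the two. The forecaster assumed that a great deal of energy would be released as two pi bonds turn into two sigma bonds. From that release it inferred that the saddle should come early, with both new bonds still long.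

What has to be known first? The geometry of the saddle point, where the reacting atoms form a ring of five atoms. The optimised structure has C1-C2 measuring 2.26 Å at the transition state. The forecast of 2.20 Å for C1-C2 was 0.06 Å too short, which counts as a hit. The other new contact appears in the same structure with O3-C5 measuring 2.47 Å. On this second distance, the forecast of 2.40 Å for O3-C5 was 0.07 Å too short, which counts as a hit. For scale, the ring once closed shows C1-C2 measuring 1.51 Å at the product end of the path and O3-C5 measuring 1.46 Å.

How high is the saddle? A convention is needed before any energy can be read: the level is ωB97M-V/def2-TZVP//B3LYP-D3(BJ)/def2-SVP in the gas phase and the energies are given in electronic energy, unless something else is named; a barrier is counted from the separated molecules. A sceptic also asks how much the answer depends on the method, and here keeping the structures of the saddle point and of the minima on both sides as B3LYP-D3(BJ)/def2-SVP gave them, the barrier in electronic energy above the separated molecules in the gas phase is 1.1 kcal/mol at B3LYP-D3(BJ)/def2-SVP, 4.9 kcal/mol at M06-2X/6-31G(d), 7.0 kcal/mol at ωB97X-D/6-311+G(d,p), 5.3 kcal/mol at ωB97X-D/def2-SVP and 6.1 kcal/mol at ωB97M-V/def2-TZVP. Where does the cost of reaching the saddle lie? The split into parts says that the 15.0 kcal/mol of electronic energy to distort partner A, the 2.7 kcal/mol of electronic energy to distort partner B and the electronic interaction energy of -16.6 kcal/mol between them add up to the barrier of 1.1 kcal/mol in electronic energy above the separated molecules at B3LYP-D3(BJ)/def2-SVP in the gas phase. Is the release of energy as assumed in size? The calculation finds a -55.8 kcal/mol reaction energy in electronic energy between the separate, relaxed molecules of the two sides at ωB97M-V/def2-TZVP//B3LYP-D3(BJ)/def2-SVP in the gas phase. The number to be judged is a barrier of 6.1 kcal/mol in electronic energy above the separated molecules at ωB97M-V/def2-TZVP//B3LYP-D3(BJ)/def2-SVP in the gas phase. Against it, the blind forecast of 13.0 kcal/mol for the barrier in electronic energy above the separated molecules at ωB97M-V/def2-TZVP//B3LYP-D3(BJ)/def2-SVP in the gas phase was 6.9 kcal/mol too high.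

How far have the bonds come at that point? Lengths alone do not say, and a measure of bonding has to be agreed: the bond orders are of Wiberg's kind, in the IAO basis and the charges are IAO charges, at B3LYP-D3(BJ)/def2-SVP. By that measure C1-C2 stands at 24% of its change in bond order at the transition state, and O3-C5 stands at 19% of its change in bond order. Across both, on average the two forming bonds stand at 22% of their change in bond order. The multiple bonds of the two partners are still there, with a C1-N4 bond order of 2.06 and a C2-C5 bond order of 1.69. How much charge has passed between the molecules? In the computed charges partner A has taken up 0.04 e of charge at the transition state. As for the place of the saddle on the path, the blind forecast that the transition state would be early holds: the transition state is early.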